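Let us start with what is drawn on the board. The ketene `CC[CH:5]=[C:2]=O` carries an ethyl group on C5, and C5 is double-bonded to C2. The aldehyde `COC(=O)OC[CH:3]=[O:6]` has C3 double-bonded to O6, and next to C3 stands a methylene that bears the carbonate group. Bonds C5-C3 and C2-O6 form, while C5-C2 and C3-O6 each drop to a single bond. The product `CC[C@@H]1C(=O)O[C@H]1COC(=O)OC` is a lactone with a four-membered ring.

What would we say from these drawings alone? The forecaster pictured O6 attacking C2 through a polar transition state. The forecaster reasoned that neither substituent would bring a large electronic acceleration. The forecaster assumed that neither a Lewis acid nor a solvent would help that polar transition state, and it expected the barrier to carry the full cost. The forecaster thought that the energy-rich ketene and the strong ester carbonyl of the product would make the step exothermic. It expected the four-membered ring to take back a large part of that gain.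

Now we need a convention on the board: energies are given in electronic energy at ωB97M-V/def2-TZVP//B3LYP-D3(BJ)/def2-SVP in the gas phase, unless something else is named, and a barrier is counted from the separated molecules. The calculation places the saddle point at a barrier of 21.5 kcal/mol in electronic energy above the separated molecules at ωB97M-V/def2-TZVP//B3LYP-D3(BJ)/def2-SVP in the gas phase. On the climb itself, the blind forecast of 25.0 kcal/mol for the barrier in electronic energy above the separated molecules at ωB97M-V/def2-TZVP//B3LYP-D3(BJ)/def2-SVP in the gas phase came out 3.5 kcal/mol too high. For the whole step we find a -37.2 kcal/mol reaction energy in electronic energy between the separate, relaxed molecules of the two sides at ωB97M-V/def2-TZVP//B3LYP-D3(BJ)/def2-SVP in the gas phase. The blind forecast of -20.0 kcal/mol for the reaction energy in electronic energy between the separate, relaxed molecules of the two sides at ωB97M-V/def2-TZVP//B3LYP-D3(BJ)/def2-SVP in the gas phase came out 17.2 kcal/mol too high.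

Let us stay at this one saddle point and change the kind of energy we quote. Zero-point energy is the energy of vibration that a molecule keeps even in its lowest state. With that term included we arrive at a barrier of 23.3 kcal/mol in electronic energy with zero-point energy above the separated molecules at ωB97M-V/def2-TZVP//B3LYP-D3(BJ)/def2-SVP in the gas phase. Next on the board comes a barrier of 22.7 kcal/mol in enthalpy above the separated molecules at ωB97M-V/def2-TZVP//B3LYP-D3(BJ)/def2-SVP in the gas phase. Now we turn to free energy: going from electronic energy to free energy (harmonic, 1 atm) at B3LYP-D3(BJ)/def2-SVP in the gas phase raises the barrier, counted from the separated molecules, by 14.9 kcal/mol. That step places us at a barrier of 36.4 kcal/mol in free energy (harmonic, 1 atm) above the separated molecules at ωB97M-V/def2-TZVP//B3LYP-D3(BJ)/def2-SVP in the gas phase. We then change the treatment of the low modes and write down a barrier of 37.1 kcal/mol in free energy (low modes after Grimme, 1 atm) above the separated molecules at ωB97M-V/def2-TZVP//B3LYP-D3(BJ)/def2-SVP in the gas phase. The standard state is the last thing we change. The harmonic figure becomes a barrier of 34.5 kcal/mol in free energy (harmonic, 1 M) above the separated molecules at ωB97M-V/def2-TZVP//B3LYP-D3(BJ)/def2-SVP in the gas phase. The figure with the Grimme treatment becomes a barrier of 35.2 kcal/mol in free energy (low modes after Grimme, 1 M) above the separated molecules at ωB97M-V/def2-TZVP//B3LYP-D3(BJ)/def2-SVP in the gas phase.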